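Notes to self on `[CH2:8]=[CH:7]/[CH:6]=[CH:5]/CCC[C:1](=[CH2:4])[N+](=O)[O-]`. C1 carries the nitro group and is doubly bonded to the methylene end C4. A chain of three methylene groups runs from C1 to C5. C5 begins a run of four carbons, C5, C6, C7 and C8, with double bonds at C6-C5 and C8-C7 and a single bond at C7-C6, and C8 is a methylene end.

Now the product, `O=[N+]([O-])[C@:1]12[CH2:4][CH2:8][CH:7]=[CH:6][C@H:5]1CCC2`. C5-C1 forms and closes a five-membered ring with the three-carbon chain. C8-C4 forms and closes a six-membered ring of C1, C4, C8, C7, C6 and C5. C7-C6 rises to a double bond, while C8-C7, C6-C5 and C4-C1 each drop to a single bond.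

The step drawn here, read from left to right, is an intramolecular Diels-Alder reaction.

The saddle point and the minima on both sides were optimised at B3LYP-D3(BJ)/def2-SVP, and the transition state is cis in shape. Every other level here is a single point on those structures. How high is the barrier at the level of the structures? What does going to each other level do to that number, and by how much?

Barriers are counted from the reactant at its lowest located minimum; unless something else is named they are given in electronic energy, in the gas phase, at B3LYP-D3(BJ)/def2-SVP.

First the level that keeps the same basis set, where going from B3LYP-D3(BJ)/def2-SVP to PBE0-D3(BJ)/def2-SVP//B3LYP-D3(BJ)/def2-SVP, in electronic energy in the gas phase, lowers the barrier, counted from the reactant at its lowest located minimum, by 2.1 kcal/mol. Then a pair that shares one functional on two basis sets, and for its first member, going from B3LYP-D3(BJ)/def2-SVP to M06-2X/6-31G(d)//B3LYP-D3(BJ)/def2-SVP, in electronic energy in the gas phase, raises the barrier, counted from the reactant at its lowest located minimum, by 2.4 kcal/mol. For the second member of the pair, going from B3LYP-D3(BJ)/def2-SVP to M06-2X/def2-TZVP//B3LYP-D3(BJ)/def2-SVP, in electronic energy in the gas phase, raises the barrier, counted from the reactant at its lowest located minimum, by 5.6 kcal/mol. Closing this run, going from B3LYP-D3(BJ)/def2-SVP to ωB97M-V/def2-TZVP//B3LYP-D3(BJ)/def2-SVP, in electronic energy in the gas phase, raises the barrier, counted from the reactant at its lowest located minimum, by 6.4 kcal/mol.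

Now the barriers themselves, in the same order. The structures' own level comes with a barrier of 16.7 kcal/mol in electronic energy above the reactant at its lowest located minimum at B3LYP-D3(BJ)/def2-SVP in the gas phase. Next stands a barrier of 14.7 kcal/mol in electronic energy above the reactant at its lowest located minimum at PBE0-D3(BJ)/def2-SVP//B3LYP-D3(BJ)/def2-SVP in the gas phase. The pair brings a barrier of 19.1 kcal/mol in electronic energy above the reactant at its lowest located minimum at M06-2X/6-31G(d)//B3LYP-D3(BJ)/def2-SVP in the gas phase. Its second member has a barrier of 22.3 kcal/mol in electronic energy above the reactant at its lowest located minimum at M06-2X/def2-TZVP//B3LYP-D3(BJ)/def2-SVP in the gas phase. This run ends on a barrier of 23.1 kcal/mol in electronic energy above the reactant at its lowest located minimum at ωB97M-V/def2-TZVP//B3LYP-D3(BJ)/def2-SVP in the gas phase.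

And the two ends of the step, in the same order again? The calculation starts from a reaction energy of -36.6 kcal/mol in electronic energy between the separate, relaxed molecules of the two sides at B3LYP-D3(BJ)/def2-SVP in the gas phase. Next comes a reaction energy of -47.2 kcal/mol in electronic energy between the separate, relaxed molecules of the two sides at PBE0-D3(BJ)/def2-SVP//B3LYP-D3(BJ)/def2-SVP in the gas phase. The pair opens with a reaction energy of -42.3 kcal/mol in electronic energy between the separate, relaxed molecules of the two sides at M06-2X/6-31G(d)//B3LYP-D3(BJ)/def2-SVP in the gas phase. Its second member has a reaction energy of -37.0 kcal/mol in electronic energy between the separate, relaxed molecules of the two sides at M06-2X/def2-TZVP//B3LYP-D3(BJ)/def2-SVP in the gas phase. The final entry is a reaction energy of -40.3 kcal/mol in electronic energy between the separate, relaxed molecules of the two sides at ωB97M-V/def2-TZVP//B3LYP-D3(BJ)/def2-SVP in the gas phase.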